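`C[C@@H:2]1[C:6](=O)[CH:5]=[C:1]1C1OCCO1`

What happens to the barrier for opening this four-membered ring when we change one group on C1 and nothing else? Let us put the step on the board for one of our two members: `C[C@@H:2]1[C:6](=O)[CH:5]=[C:1]1C1OCCO1>>C/[CH:2]=[C:1](/C1OCCO1)[CH:5]=[C:6]=O`. We walk round the ring of the reactant, `C[C@@H:2]1[C:6](=O)[CH:5]=[C:1]1C1OCCO1`. It holds C1, C2, C5 and C6. C6 carries the carbonyl oxygen, C2 carries the methyl group, and C1 and C5 share the ring's double bond. As drawn, one bond breaks, C6-C2, and the ring opens to a ketene. C1-C2 rises to a double bond, C5-C1 drops to a single bond, and C6-C5 rises to a double bond.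

Now the change. Here C1 bears the 1,3-dioxolan-2-yl group, a five-membered ring with two oxygens, joined to C1 through the carbon between them. The partner molecule is `C[C@@H:2]1[C:6](=O)[CH:5]=[C:1]1c1c(F)c(F)c(F)c(F)c1F`, where C1 bears the pentafluorophenyl group, a six-membered ring of carbons with five fluorines, joined through the one carbon that has no fluorine. C1 itself neither gains nor loses a neighbour as drawn. It sits next to C2, an atom that loses a bond.

That gives us three things to ask. Does the swap move the barrier at all? Does the breaking bond stand at a different stage at the saddle point? And where does each step end?

Let us fix our terms: energies are given in electronic energy at ωB97M-V/def2-TZVP//B3LYP-D3(BJ)/def2-SVP in the gas phase, unless something else is named, and a barrier is counted from the reactant at its lowest located minimum. Turning to the barrier itself, from the pentafluorophenyl member to the 1,3-dioxolan-2-yl member the barrier in electronic energy above the reactant at its lowest located minimum at ωB97M-V/def2-TZVP//B3LYP-D3(BJ)/def2-SVP in the gas phase goes down by 1.8 kcal/mol, from 33.7 kcal/mol to 31.9 kcal/mol.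

Now we set the two saddle points side by side. The bond to ask about is C6-C2, the one that breaks, with each group one atom away from C2. For what follows, the bond orders are of Wiberg's kind, in the IAO basis, at B3LYP-D3(BJ)/def2-SVP. Looking at that bond in both members, the two members are about the same in the C6-C2 distance and the share of its change in bond order that C6-C2 has made, all at the transition state.

That leaves the end of the path, open chain against closed ring. In the calculation, the reaction energy in electronic energy between the separate, relaxed molecules of the two sides at ωB97M-V/def2-TZVP//B3LYP-D3(BJ)/def2-SVP in the gas phase for the pentafluorophenyl member, 1.3 kcal/mol, is higher than that for the 1,3-dioxolan-2-yl member, -4.6 kcal/mol.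

Back at the two barriers, the barrier in electronic energy above the reactant at its lowest located minimum at B3LYP-D3(BJ)/def2-SVP in the gas phase for the 1,3-dioxolan-2-yl member, 28.9 kcal/mol, is lower than that for the pentafluorophenyl member, 30.7 kcal/mol.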